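Bonds to make in `CCC(=O)[C:2]#[N+:6][S-:5].FC(F)(F)[C:7]#[N:8]>>CCC(=O)[c:2]1[n:6][s:5][c:7](C(F)(F)F)[n:8]1`: C2-N8 and S5-C7, and as drawn none breaks. Start with the left-hand side. In `CCC(=O)[C:2]#[N+:6][S-:5]`, C2 carries the ketone group and has a triple bond to N6, N6 has a positive formal charge, and S5 is bonded to N6 and has a negative formal charge. The partner `[N:8]#[C:7]C(F)(F)F` has a triple bond between C7 and N8, with the trifluoromethyl group on C7. Neither partner has a ring. On the right, `CCC(=O)[c:2]1[n:6][s:5][c:7](C(F)(F)F)[n:8]1` has a five-membered ring. Going round it, the atoms are C2, N6, S5, C7 and N8, and N8 closes back onto C2. The ketone group stays on C2 and the trifluoromethyl group stays on C7. N6 and S5 stay bonded to each other, and C7 and N8 stay bonded to each other, so the two partners are joined at both ends. C2-N6 and N8-C7 are drawn triple on the left and stand as ring bonds on the right. As drawn, from left to right, this step is a 1,3-dipolar cycloaddition of a nitrile sulfide to a cyano group.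

Conventions for these notes: the level is B3LYP-D3(BJ)/def2-SVP in the gas phase, the energies are given in electronic energy and a barrier is counted from the complex of the two partners, unless something else is named. Also, by bond order is meant the Wiberg bond order in the IAO basis, by charge the IAO charge. Along the path the bonds change in one stage. Three things to pin down, one at a time: where the transition state lies, how high it is, and how far the two new bonds have come there.

Where does the transition state lie? The transition state comes at 35% of the stretch of the path in which the bonds change. C2-N8 and S5-C7 are the bonds to read at that point: at 35% of the stretch of the path in which the bonds change, the electronic energy at B3LYP-D3(BJ)/def2-SVP in the gas phase is 7.3 kcal/mol above the complex of the two partners, with C2-N8 at 2.19 Å (bond order 0.24), S5-C7 at 2.52 Å (0.28). How high is that barrier? The calculation gives a 7.3 kcal/mol barrier at B3LYP-D3(BJ)/def2-SVP in the gas phase, in electronic energy, above the complex of the two partners. Beside it goes an 8.8 kcal/mol barrier at ωB97M-V/def2-TZVP//B3LYP-D3(BJ)/def2-SVP in the gas phase, in electronic energy, above the complex of the two partners. Is the transition state early or late? Early or late is judged here by the bond orders: on average the two forming bonds have come 21% of their way at the transition state (early under 40%, late over 60%), which makes it early; the place on the way, in per cent of the stretch, is a second measure.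

Next stop, the same two bonds, C2-N8 and S5-C7: at 99% of the stretch of the path in which the bonds change, the electronic energy at B3LYP-D3(BJ)/def2-SVP in the gas phase is 40.8 kcal/mol below the complex of the two partners, with C2-N8 at 1.41 Å (bond order 1.19), S5-C7 at 1.83 Å (1.10). One more check: at 99% of that stretch the path is not yet at its end: the energy there lies 9.2 kcal/mol above the minimum at the product end of the path. For the step as drawn there is a -50.0 kcal/mol reaction energy at B3LYP-D3(BJ)/def2-SVP in the gas phase, in electronic energy, between the minima at the two ends of the path. For steps of this kind the more reliable ωB97M-V/def2-TZVP puts the reaction energy about 8 kcal/mol lower than B3LYP-D3(BJ)/def2-SVP does, which would make it about -58 kcal/mol for this step.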